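The reaction as drawn is `CC(=O)[C:2]#[N+:9][O-:7].CO[C:8]#[CH:4]>>CO[c:8]1[c:2](C(C)=O)[n:9][o:7][cH:4]1`. An acetyl group sits on C2, attached through its carbonyl carbon, and the only other bond of C2 is a triple bond to N9. N9 bears a formal positive charge and is singly bonded to O7, which bears a formal negative charge, and this gives a chain of three atoms with C2 and O7 as its ends. The partner, methoxyacetylene, is an alkyne whose triple bond joins C8 and C4. A methoxy group sits on C8 through its oxygen, and C4 carries one hydrogen. The two ends of the chain add across the alkyne: C2-C8 forms and O7-C4 forms, in the same step, and the reacting atoms make a ring of five atoms at the transition state. No bond breaks. C2-N9 drops to a double bond, C8-C4 drops to a double bond, and both formal charges are gone. The product holds a new five-membered ring, closed by the two new bonds, in which C2 bears the acetyl group, C8 the methoxy group and C4 its hydrogen.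

For this reaction's class there is a card (the numbers of one class's reactions, counted together), made from 47 reactions that we computed ourselves; as drawn, each is a 1,3-dipolar cycloaddition of a nitrile oxide to an alkyne; these reactions all pair a nitrile oxide with a terminal alkyne; the card takes, of each reaction, the path that bonds the substituted carbon of the alkyne to the carbon end of the dipole. A barrier counts from the separated molecules; all energies are electronic, at ωB97M-V/def2-TZVP//B3LYP-D3(BJ)/def2-SVP in the gas phase. Eight of ten barriers of the card lie between 10.7 kcal/mol and 16.7 kcal/mol; the median is 14.2 kcal/mol. The card checks itself: one member is left out and estimated by the median of the rest, and so each in turn; the mean miss is 1.9 kcal/mol, and for 66% of the members the estimate comes within two kcal/mol. For this reaction, left out of the count, the card says 14.2 kcal/mol. This reaction's own calculation finds a barrier of 15.5 kcal/mol. Against the card's middle eight tenths this barrier lies inside the span. By 1.3 kcal/mol the estimate is too low: a miss smaller than the card's mean error, 1.9 kcal/mol. At the saddle point, C2-C8 measures 2.20 Å to 2.29 Å in eight of ten of the card's reactions, 2.25 Å by the card's estimate and 2.24 Å in the calculation; O7-C4 measures 2.26 Å to 2.39 Å in eight of ten of the card's reactions, 2.32 Å by the card's estimate and 2.33 Å in the calculation.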